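`COC(=O)CC[C@H:7]([CH2:5]C)[O:8][C:4](SC)=[S:1]>>COC(=O)CC/[CH:7]=[CH:5]/C.CS[C:4](=[O:8])[SH:1]`

`CCOC(=O)C[C@@H:7]([CH2:5]C)[O:8][C:4](SC)=[S:1]>>CCOC(=O)C/[CH:7]=[CH:5]/C.CS[C:4](=[O:8])[SH:1]`

As drawn, from left to right, either reaction is a Chugaev elimination.

What stays the same in the (methoxycarbonyl)methyl member and the ethoxycarbonyl member is the reacting end of the molecule. Each reactant is a methyl xanthate: the secondary carbon C7 carries O8, and O8 is bonded to the thiocarbonyl carbon C4, which holds the double-bonded sulfur S1 and a methylthio group. C7 also carries an ethyl group, attached through its methylene carbon C5, and H5 is one of the hydrogens on C5. In both reactions the H5-S1 bond forms, while the H5-C5 bond and the C7-O8 bond break. C5-C7 rises to a double bond, O8-C4 rises to a double bond, and C4-S1 drops to a single bond. The remaining substituent on C7 is an unlabelled methylene carbon, and the one changed group stands on that methylene: a (methoxycarbonyl)methyl group in the (methoxycarbonyl)methyl member, an ethoxycarbonyl group in the ethoxycarbonyl member. This group sits further off, attached two bonds from C7. Each reaction gives a trans alkene with its double bond between C5 and C7: a methyl ester with a six-carbon chain from the (methoxycarbonyl)methyl member, an ethyl ester with a five-carbon chain from the ethoxycarbonyl member. The second product is common to both: C4 bears O8 as its carbonyl oxygen, the methylthio group, and S1, which carries the former H5.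

The numbers compared are electronic energies at B3LYP-D3(BJ)/def2-SVP; gaps of 1.0 kcal/mol or less are left uncalled; a barrier means, for both members, the height above the reactant at its lowest located minimum; no structure is optimised anew in the solvent model: the geometries are the gas-phase ones.

In the gas phase the barrier is 37.7 kcal/mol for the (methoxycarbonyl)methyl member and 35.5 kcal/mol for the ethoxycarbonyl member; the gap is 2.2 kcal/mol, and the lower barrier is the ethoxycarbonyl member's.

The (methoxycarbonyl)methyl member comes to a barrier of 36.6 kcal/mol in a conductor-like polarizable continuum model of toluene, the ethoxycarbonyl member to one of 34.6 kcal/mol: the two lie 2.0 kcal/mol apart, and the ethoxycarbonyl member has the lower barrier.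

Set against the gas phase, the conductor-like model of toluene moves the (methoxycarbonyl)methyl member's barrier by -1.1 kcal/mol and the ethoxycarbonyl member's by -0.9 kcal/mol; the ethoxycarbonyl member's barrier less the (methoxycarbonyl)methyl member's makes a gap of -2.2 kcal/mol before the change and of -2.0 kcal/mol after, a move of 0.2 kcal/mol.

With 117 pairs of 137 reactions of this class counted, a single barrier moves by a median of 0.8 kcal/mol, the gap of a pair by a median of 0.3 kcal/mol, signs left aside; eight of ten gaps stay within 0.7 kcal/mol; among the 85 pairs with a called gap in the gas phase the order is the same in the conductor-like model of toluene for 78, the other way round for none and too close to call for 7; this pair is among those counted.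

Turning to a further pair of the class, the gap in the gas phase stands for the gap in the conductor-like model of toluene, give or take 0.7 kcal/mol in eight cases of ten; a barrier by itself moves by 0.8 kcal/mol in the median, at least twice as far as a gap (0.3 kcal/mol); how true the continuum model is lies outside these numbers.

For this pair the gap's move is 0.2 kcal/mol: within the 0.7 kcal/mol that covers eight cases of ten; and the order stands: the lower barrier is the ethoxycarbonyl member's in the gas phase and in the conductor-like model of toluene.

How often such an estimate holds was counted on some computed cases of the class; for further cases it may hold less often.

On the same geometries the more reliable ωB97M-V/def2-TZVP gives gas-phase barriers of 43.0 kcal/mol for the (methoxycarbonyl)methyl member and 42.7 kcal/mol for the ethoxycarbonyl member. By those values the two barriers are too close to rank. In toluene, by the same solvent shifts as above, they become 41.9 kcal/mol for the (methoxycarbonyl)methyl member and 41.8 kcal/mol for the ethoxycarbonyl member, so there the two barriers are too close to rank.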